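In `C1CC1C1([S@@H+:7][SiH2-:2])CC1>>C1CC1C1([S:7][SiH3:2])CC1` the bonds to be made and broken are Si2-H7, which forms, and S7-H7, which breaks. The step drawn here, read from left to right, is a shift of a hydrogen from sulfur to silicon in the Lewis adduct of a silylene with a single thiol molecule, the second half of the insertion into the S-H bond, computed in the gas phase. The reactant `[SiH2-:2][SH+:7]C1(C2CC2)CC1` has a positive formal charge on S7 and a negative formal charge on the neighbouring Si2. S7 is three-coordinate, bonded to H7, to Si2 and to a carbon of a three-membered ring. That ring carbon also bears a cyclopropyl group, and neither ring holds a labelled atom. Si2 carries two hydrogen atoms beside its bond to S7. In the product `[SiH3:2][S:7]C1(C2CC2)CC1` the new Si2-H7 bond gives Si2 three hydrogen atoms, S7 bears two bonds, to Si2 and to the ring carbon, and neither atom has a formal charge. On geometries from B3LYP-D3(BJ)/def2-SVP throughout: electronic energies in the gas phase, with barriers from the reactant at its lowest located minimum. 15.8 kcal/mol at B3LYP/def2-SVP, 16.1 kcal/mol at B3LYP-D3(BJ)/def2-SVP: this step's barrier moves by +0.3 kcal/mol between the two. Computed alike, 141 steps of its class show a median move of +0.7 kcal/mol; eight of ten moves range from -0.7 kcal/mol to +2.0 kcal/mol: this step lies inside that span. A median move of +0.7 kcal/mol is less than the scatter around it: the allowance counts for more than the median; take the barrier at B3LYP/def2-SVP of a next step computed alike and add the median of its class; the barrier at B3LYP-D3(BJ)/def2-SVP should lie within 1.4 kcal/mol of that: it held in eight of ten or more of these steps. Before anything is added, this step's two barriers stand 0.3 kcal/mol apart; the sum comes to 16.5 kcal/mol with the median, 0.4 kcal/mol away: within the allowance; for this one step adding the median widens the miss. This step belongs to the 141 steps counted.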